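What sits on the reacting atoms, as drawn: `CO[c:5]1o[cH:7][cH:6][cH:4]1.CN(C)C(=O)C[CH:2]=[O:1]>>CO[C@:5]12O[C@H:7]([CH:6]=[CH:4]1)[O:1][C@@H:2]2CC(=O)N(C)C`. C5 and C7 are the two furan carbons bonded to the ring oxygen. C5 bears the methoxy group, and C7 bears a hydrogen. C2 is the aldehyde carbon, double-bonded to O1, and a single methylene links it to the dimethylamide group. Two bonds form, C5-C2 and C7-O1. C2-O1 drops to a single bond, C5-C4 and C6-C7 drop to single bonds, and C4-C6 rises to a double bond. In the product, C7 bears both O1 and the old ring oxygen. The transition state is endo, and its reacting atoms form a ring of six atoms.

The step drawn here, read from left to right, is a hetero-Diels-Alder reaction of a diene with a heterodienophile.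

The forecaster reasoned that the methoxy group on C5 should make the furan electron-rich and more reactive as a diene. The forecaster thought the aldehyde would be only weakly activated, with the amide group one saturated carbon away. It argued that the furan should pay a price in ring stabilization and that a carbonyl should be a poorer partner than an alkene. The forecaster inferred a barrier from these points. The forecaster reasoned that the lost furan stabilization would offset much of what the new bonds gain, and that the reaction should still release some energy.

Here the level is ωB97M-V/def2-TZVP//B3LYP-D3(BJ)/def2-SVP in the gas phase, energies are told in electronic energy and a barrier is measured from the separated molecules, save where something else is named.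

The climb to the saddle point comes out as a 23.1 kcal/mol barrier above the separated molecules, in electronic energy at ωB97M-V/def2-TZVP//B3LYP-D3(BJ)/def2-SVP in the gas phase. The blind forecast of 24.0 kcal/mol for the barrier in electronic energy above the separated molecules at ωB97M-V/def2-TZVP//B3LYP-D3(BJ)/def2-SVP in the gas phase proved 0.9 kcal/mol too high, which counts as a hit.

Everything from here on belongs to that one saddle point. Zero-point energy is the first correction, and the saddle point then shows a 24.5 kcal/mol barrier above the separated molecules, in electronic energy with zero-point energy at ωB97M-V/def2-TZVP//B3LYP-D3(BJ)/def2-SVP in the gas phase. Enthalpy is next, with a 23.7 kcal/mol barrier above the separated molecules, in enthalpy at ωB97M-V/def2-TZVP//B3LYP-D3(BJ)/def2-SVP in the gas phase. Then free energy, where the calculation places a 38.3 kcal/mol barrier above the separated molecules, in free energy (harmonic, 1 atm) at ωB97M-V/def2-TZVP//B3LYP-D3(BJ)/def2-SVP in the gas phase.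

The treatment of low modes after Grimme gives each vibration an entropy between that of a harmonic oscillator and that of a free rotor, closer to the rotor the softer the vibration, while zero-point energy and enthalpy stay harmonic. With that treatment the saddle point stands at a 39.0 kcal/mol barrier above the separated molecules, in free energy (low modes after Grimme, 1 atm) at ωB97M-V/def2-TZVP//B3LYP-D3(BJ)/def2-SVP in the gas phase.

The standard state is the last choice. The harmonic free energy on the molar scale shows a 36.4 kcal/mol barrier above the separated molecules, in free energy (harmonic, 1 M) at ωB97M-V/def2-TZVP//B3LYP-D3(BJ)/def2-SVP in the gas phase. With the low modes treated after Grimme on that same scale, the computed value is a 37.1 kcal/mol barrier above the separated molecules, in free energy (low modes after Grimme, 1 M) at ωB97M-V/def2-TZVP//B3LYP-D3(BJ)/def2-SVP in the gas phase.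

Now the starting point of the count. The two partners form a complex at the reactant end of the path, and from that minimum the calculation has a 27.4 kcal/mol barrier above the complex of the two partners, in electronic energy at ωB97M-V/def2-TZVP//B3LYP-D3(BJ)/def2-SVP in the gas phase. Counted from the same complex, the low-mode treatment shows a 31.1 kcal/mol barrier above the complex of the two partners, in free energy (low modes after Grimme, 1 atm) at ωB97M-V/def2-TZVP//B3LYP-D3(BJ)/def2-SVP in the gas phase.

Last, where the step leads. The path ends with a 3.8 kcal/mol reaction energy between the minima at the two ends of the path, in electronic energy at ωB97M-V/def2-TZVP//B3LYP-D3(BJ)/def2-SVP in the gas phase. The geometry level gives a 10.0 kcal/mol reaction energy between the minima at the two ends of the path, in electronic energy at B3LYP-D3(BJ)/def2-SVP in the gas phase. The two sides come to a -1.7 kcal/mol reaction energy between the separate, relaxed molecules of the two sides, in electronic energy at ωB97M-V/def2-TZVP//B3LYP-D3(BJ)/def2-SVP in the gas phase. The blind forecast of -8.0 kcal/mol for the reaction energy in electronic energy between the separate, relaxed molecules of the two sides at ωB97M-V/def2-TZVP//B3LYP-D3(BJ)/def2-SVP in the gas phase proved 6.3 kcal/mol too low.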